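I read the groups off the drawing: `CC(=O)O/[CH:2]=[CH:1]/[CH2:3][S:7][C:8]#[N:9]>>CC(=O)O[C@H:2]([CH:1]=[CH2:3])[N:9]=[C:8]=[S:7]`. C2 carries the acetate oxygen and one hydrogen. C2 is double-bonded to C1. C3 is a methylene group between C1 and S7. S7 carries the cyano group, with C8 triple-bonded to N9.

I fix the bond changes now. N9-C2 forms. S7-C3 breaks. C1-C2 drops to a single bond. C3-C1 rises to a double bond. C8-S7 rises to a double bond. C8-N9 drops to a double bond. At the transition state the reacting atoms form a ring of six atoms: C1, C2, C3, S7, C8 and N9. That is my bookkeeping, and I commit to it.

As drawn, from left to right, this step is a [3,3]-sigmatropic rearrangement of an allylic cyanate or thiocyanate to an isocyanate or isothiocyanate.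

What would one expect from these groups? The forecaster reasoned that the acetate oxygen on C2 would stabilise positive charge building there. It reasoned that the sulfur-carbon bond would loosen first. The forecaster expected the thiocyanate part to carry partial negative charge over S7, C8 and N9. It expected S7-C3 to break ahead of the making of N9-C2. The forecaster judged that both changes would still belong to one concerted event, with one transition state and no intermediate. It reasoned that the oxygen's help and the driving force should shift the transition state toward the reactant side. The forecaster concluded that the transition state would be early. It argued that the weak sulfur-carbon bond and the oxygen's help should keep the barrier down.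

Now I follow the path, and I fix the terms: unless something else is named, an energy here is an electronic energy at B3LYP-D3(BJ)/def2-SVP in the gas phase and a barrier is counted from the minimum at the reactant end of the path. Bond orders are Wiberg bond orders in the IAO basis and charges are IAO charges.

I watch N9-C2 and S7-C3. At 25% of the stretch of the path in which the bonds change, the electronic energy at B3LYP-D3(BJ)/def2-SVP in the gas phase is 10.9 kcal/mol above the minimum at the reactant end of the path, with N9-C2 at 2.55 Å (bond order 0.07), S7-C3 at 2.34 Å (0.57).

Do the two bonds change in one go or one by one? The blind forecast that S7-C3 would change before N9-C2 along the path holds: along the path S7-C3 changes before N9-C2. S7-C3 is half changed at 34% of the stretch of the path in which the bonds change, and N9-C2 is half changed at 67% of that stretch.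

Where does the transition state lie? The transition state is reached at 54% of that stretch. At the transition state, N9-C2 is less advanced than S7-C3. As for its position, the blind forecast that the transition state would be early does not hold: the two forming and breaking bonds have made 51% of their change in bond order at the transition state, on average: by that measure (under 40% early, over 60% late) it is central; where it lies on the way, in per cent of the stretch, is another measure. The blind forecast that the path would run in one stage holds: the path has a single stage.

How high is the climb? The calculation gives a 23.2 kcal/mol barrier above the minimum at the reactant end of the path, in electronic energy at ωB97M-V/def2-TZVP//B3LYP-D3(BJ)/def2-SVP in the gas phase. Beside it stands a 15.0 kcal/mol barrier above the minimum at the reactant end of the path, in electronic energy at B3LYP-D3(BJ)/def2-SVP in the gas phase. The blind forecast of 24.0 kcal/mol for the barrier in electronic energy above the minimum at the reactant end of the path at B3LYP-D3(BJ)/def2-SVP in the gas phase came out 9.0 kcal/mol too high.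

I go back to N9-C2 and S7-C3 once more. At 98% of the stretch of the path in which the bonds change, the electronic energy at B3LYP-D3(BJ)/def2-SVP in the gas phase is 0.5 kcal/mol below the minimum at the reactant end of the path, with N9-C2 at 1.50 Å (bond order 0.89), S7-C3 at 3.18 Å (0.02). From the point at 98% of that stretch the energy has 8.8 kcal/mol yet to fall to the minimum at the product end of the path. The calculation closes on a reaction energy that comes to -9.3 kcal/mol between the minima at the two ends of the path, in electronic energy at B3LYP-D3(BJ)/def2-SVP in the gas phase. With the geometries unchanged, a better level, ωB97M-V/def2-TZVP, gives this step a reaction energy of -3.1 kcal/mol.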